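Study notes, one change. Reading the drawing before any number: `FC(F)[C:6]#[N+:2][S-:3].COC[CH:7]=[C:4](C)C>>COC[C@H:7]1[S:3][N:2]=[C:6](C(F)F)[C:4]1(C)C`. On the left, C6 carries a difluoromethyl group and sits at one end of the chain C6, N2, S3, with S3 at the other end. The partner is the alkene `COC[CH:7]=[C:4](C)C`: C4 bears two methyl groups, and C7 bears one hydrogen and the methoxymethyl arm. Two bonds form, C6-C4 and S3-C7, so a ring closes, C6-N2 drops from a triple to a double bond, and C4-C7 drops to a single bond. The second member swaps one group: `C[C:6]#[N+:2][S-:3]` has methyl on C6 in place of difluoromethyl, and the alkene stays as it is. So the change sits directly on an atom that gains a bond, and S3 and C7 stand further off.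

From the structures alone, the forecaster reasoned that the filled pi orbital of the alkene would donate into the empty pi orbital of the dipole. It reasoned that anything lowering that empty orbital should lower the barrier. Difluoromethyl should pull electron density out of the carbon-nitrogen-sulfur unit and should lower the orbital, whereas methyl would do nothing of the sort. The forecaster judged that the bigger group should carry a penalty too small to overturn that electronic gain. The forecaster concluded that the difluoromethyl member would have the lower barrier, and it guessed the size of the gap as well.

Energies are given in electronic energy at ωB97M-V/def2-TZVP//B3LYP-D3(BJ)/def2-SVP in the gas phase, unless something else is named, and a barrier is counted from the separated molecules. The blind forecast that the difluoromethyl member would have the lower barrier holds: the barrier in electronic energy above the separated molecules at ωB97M-V/def2-TZVP//B3LYP-D3(BJ)/def2-SVP in the gas phase for the methyl member, 12.6 kcal/mol, is higher than that for the difluoromethyl member, 7.9 kcal/mol. On the margin between the two, the blind forecast of 2.5 kcal/mol for the gap by which the difluoromethyl member would lie below the other, both barriers taken in electronic energy above the separated molecules at ωB97M-V/def2-TZVP//B3LYP-D3(BJ)/def2-SVP in the gas phase, came out 2.2 kcal/mol too small.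

Written from the methyl side, the barrier in electronic energy above the separated molecules at ωB97M-V/def2-TZVP//B3LYP-D3(BJ)/def2-SVP in the gas phase of the methyl member lies 4.7 kcal/mol above that of the difluoromethyl member.

Now each transition state, one bond at a time. The group stands on C6. The next bond to ask about is C6-C4. C6-C4 at the transition state of the difluoromethyl member, 2.35 Å, is longer than that bond at the transition state of the methyl member, 2.26 Å. Then the other end of the chain, where S3 meets C7. S3-C7 at the transition state of the methyl member, 2.70 Å, is shorter than that bond at the transition state of the difluoromethyl member, 2.79 Å.

How far have the forming bonds come? By bond order is meant the Wiberg bond order in the IAO basis, at B3LYP-D3(BJ)/def2-SVP. The mean share of their change in bond order that the two forming bonds have made at the transition state of the methyl member, 29%, is larger than that at the transition state of the difluoromethyl member, 23%. Placing each saddle point on the path, the transition state is early in both members. And how evenly do the two bonds change? The synchronicity at the transition state of the difluoromethyl member, 0.95, and that at the transition state of the methyl member, 0.96, are about the same.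

Where does the step end? The reaction energy in electronic energy between the separate, relaxed molecules of the two sides at ωB97M-V/def2-TZVP//B3LYP-D3(BJ)/def2-SVP in the gas phase for the methyl member, -50.5 kcal/mol, is higher than that for the difluoromethyl member, -61.5 kcal/mol.

Now the barriers from the level of the geometries, to set beside the pair above. The barrier in electronic energy above the separated molecules at B3LYP-D3(BJ)/def2-SVP in the gas phase for the difluoromethyl member, 1.8 kcal/mol, is lower than that for the methyl member, 7.3 kcal/mol.

Does the S3-C7 distance at the transition state go along with the barrier here?

In this pair the lower barrier in electronic energy above the separated molecules at ωB97M-V/def2-TZVP//B3LYP-D3(BJ)/def2-SVP in the gas phase goes with the longer S3-C7 distance at the transition state.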